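`C[Si:5](C)(C)[N:9](c1ccccc1F)[CH:6]=[O:8]>>C[Si:5](C)(C)[O:8]/[CH:6]=[N:9]/c1ccccc1F`

`C[Si:5](C)(C)[N:9](c1ccc(C#N)cc1)[CH:6]=[O:8]>>C[Si:5](C)(C)[O:8]/[CH:6]=[N:9]/c1ccc(C#N)cc1`

Taken from left to right as drawn, each of the two reactions is a 1,3-shift of a silyl group from nitrogen to oxygen.

The two drawings part at one place: the group on N9 is a 2-fluorophenyl ring in the 2-fluorophenyl member and a 4-cyanophenyl ring in the 4-cyanophenyl member. On the left-hand side of each reaction stands a formamide whose nitrogen, N9, bears three groups: the ring, the trimethylsilyl group through Si5, and the formyl group through C6. C6 carries one hydrogen and is double-bonded to O8. On the right-hand side stands an open chain of Si5, O8, C6 and N9 in that sequence, with the trimethylsilyl group on O8 and the ring on N9. The bond changes are the same in both members. Si5-O8 is a new bond, and Si5-N9 breaks. N9-C6 rises to a double bond, and C6-O8 drops to a single bond. The ring is bonded directly to N9 on the left-hand side and on the right-hand side, so the changed group sits on an atom whose bonds change, at both ends of each reaction. In the 2-fluorophenyl member the fluorine stands on the ring carbon next to the one bonded to N9. In the 4-cyanophenyl member the cyano group stands on the ring carbon opposite the one bonded to N9.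

Both reaction energies are defined alike: the difference between the reactant and the product, each at its lowest located minimum, with the left-hand side subtracted; the four reaction energies are electronic energies, computed for the gas phase; structures are not part of the comparison: reactants and products are those optimised at B3LYP-D3(BJ)/def2-SVP for both levels; lower means further towards the negative; at 1.0 kcal/mol or less apart, two reaction energies are too close to call.

The reaction energies at B3LYP/def2-SVP are 0.1 kcal/mol (the 2-fluorophenyl member) and -2.8 kcal/mol (the 4-cyanophenyl member): the 4-cyanophenyl member is lower in reaction energy by 2.9 kcal/mol.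

The 2-fluorophenyl member has a reaction energy of 4.0 kcal/mol at B3LYP-D3(BJ)/def2-SVP, the 4-cyanophenyl member one of 0.9 kcal/mol: a difference of 3.1 kcal/mol, and the 4-cyanophenyl member lies lower.

Run the 4-cyanophenyl member's reaction forwards and the 2-fluorophenyl member's backwards, on paper: the energy of that exchange is the 4-cyanophenyl member's reaction energy less the 2-fluorophenyl member's.

Putting B3LYP-D3(BJ)/def2-SVP in place of B3LYP/def2-SVP shifts the 2-fluorophenyl member's reaction energy by +3.9 kcal/mol and the 4-cyanophenyl member's by +3.7 kcal/mol; that takes the difference from -2.9 kcal/mol to -3.1 kcal/mol: a change of 0.2 kcal/mol.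

For this class the count runs over 244 pairs, which draw on 171 reactions: the median sizes are 1.9 kcal/mol for the shift of a reaction energy and 0.2 kcal/mol for the change of a difference; in eight pairs out of ten the change stays at 0.5 kcal/mol or less; 115 pairs can be ranked at B3LYP/def2-SVP, and at B3LYP-D3(BJ)/def2-SVP the ranking is unchanged in 104, reversed in none and lost, as too close, in 11; this pair is one of the pairs counted for the class.

Given a further pair from this class, no correction is applied: the difference at B3LYP/def2-SVP is taken over at B3LYP-D3(BJ)/def2-SVP, and eight times out of ten that misses by 0.5 kcal/mol or less; the lower member stays the lower in 104 of 115 pairs that can be ranked; a difference changes by 0.2 kcal/mol in the median, a reaction energy on its own shifts by 1.9 kcal/mol: at least twice as much; the accuracy of either level is not what these counts test.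

The rule, applied to this pair, misses by 0.2 kcal/mol, within the 0.5 kcal/mol allowed; the 4-cyanophenyl member stays the lower member, at B3LYP/def2-SVP and at B3LYP-D3(BJ)/def2-SVP.

How often such an estimate holds was counted on some computed cases of the class; for further cases it may hold less often.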